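Start at the reactant end of the path, with every bond still as drawn on the left: `C[N+:3](=[CH2:1])[CH-:6]/[CH:4]=[CH:2]\[CH3:10]>>C[N:3]([CH3:1])/[CH:6]=[CH:4]\[CH:2]=[CH2:10]`.

The step drawn here, read from left to right, is a [1,6] shift of hydrogen from a methyl group, cis to the dipole on the far carbon of the vinyl group, to the methylene end of a vinyl azomethine ylide, giving an N-methyl-1-aminodiene.

Reading the left side, note to self: the chain runs C1, N3, C6, C4, C2, C10. N3 carries the unlabelled methyl group and the formal positive charge, and it is double-bonded to the methylene carbon C1. C6 carries the formal negative charge. C4 and C2 are joined by a double bond, and C10 is the methyl carbon at the other end of the chain, holding H10.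

Now the right side. N3 and C6 have lost their formal charges, and C1 has become a second methyl group on N3. Two bonds are drawn as changing outright: H10-C10 breaks and H10-C1 forms. The skeleton gets redrawn as well. C4-C6 rises to a double bond, C10-C2 rises to a double bond, C2-C4 drops to a single bond, and N3-C1 drops to a single bond.

The drawing gives none of the energies, so the conventions go down here. For these notes, unless the sentence names something else, read every energy as electronic energy at B3LYP-D3(BJ)/def2-SVP in the gas phase and every barrier as measured from the minimum at the reactant end of the path. Likewise, charges are IAO charges and bond orders are Wiberg bond orders in the IAO basis. The path runs in one stage.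

Where does the transition state lie? The transition state lies at 41% of the stretch of the path in which the bonds change.

What do the two bonds to H10 look like at the top? The point at 41% of the stretch of the path in which the bonds change has an electronic energy at B3LYP-D3(BJ)/def2-SVP in the gas phase of 3.6 kcal/mol above the minimum at the reactant end of the path, with 1.53 Å for H10-C1 (bond order 0.34), 1.28 Å for H10-C10 (0.59).

How high is the barrier? The calculation gives a barrier of 3.6 kcal/mol in electronic energy above the minimum at the reactant end of the path at B3LYP-D3(BJ)/def2-SVP in the gas phase. Right beside it goes a barrier of 6.3 kcal/mol in electronic energy above the minimum at the reactant end of the path at ωB97M-V/def2-TZVP//B3LYP-D3(BJ)/def2-SVP in the gas phase.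

What share of their change have the forming and breaking bonds made at the transition state? Early or late is judged here by the bond orders: on average the two forming and breaking bonds have come 34% of their way at the transition state (early under 40%, late over 60%), which makes it early; the place on the way, in per cent of the stretch, is a second measure.

On the far side of the saddle, the atoms to watch are again H10, C1 and C10. The point at 97% of the stretch of the path in which the bonds change has an electronic energy at B3LYP-D3(BJ)/def2-SVP in the gas phase of 16.8 kcal/mol below the minimum at the reactant end of the path, with 1.11 Å for H10-C1 (bond order 0.88), 1.94 Å for H10-C10 (0.06). At 97% of that stretch the path is not yet at its end: the energy there lies 5.0 kcal/mol above the minimum at the product end of the path. The step as a whole comes out with a reaction energy that comes to -21.8 kcal/mol in electronic energy between the minima at the two ends of the path at B3LYP-D3(BJ)/def2-SVP in the gas phase.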